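The two bonds to make in `C[Si](C)(C)[c:4]1[cH:3][cH:8]oc(=O)[cH:2]1.FC(F)[C:5]#[CH:1]>>C[Si](C)(C)[C:4]1=[CH:3][C@H:8]2OC(=O)[C@@H:2]1[CH:1]=[C:5]2C(F)F` are C2-C1 and C8-C5, and no bond breaks outright. As drawn, from left to right, this step is a Diels-Alder reaction of a 2-pyrone with an alkyne.

The pyrone ring as drawn has six members: C2, C4, C3, C8, the ring oxygen and the carbonyl carbon. C2 carries one hydrogen and is bonded to C4 and the carbonyl carbon. C8 also carries one hydrogen and is bonded to C3 and the ring oxygen. These two carbons are the ends of the four-carbon stretch C2, C4, C3, C8, and they are the ring atoms that take up the new bonds. Inside the stretch, C4 carries the trimethylsilyl group and C3 carries one hydrogen. The partner is a terminal alkyne: C1 bears one hydrogen, and C5 bears the difluoromethyl group. As drawn, C1 bonds to C2, the ring carbon attached to the carbonyl carbon, and C5 bonds to C8, the ring carbon attached to the ring oxygen. Within the stretch, C2-C4 drops to a single bond, C3-C8 drops to a single bond, and C4-C3 rises to a double bond. In the alkyne, C1-C5 drops to a double bond. The product is a bicyclic lactone. Its new six-membered carbon ring runs through C2, C1, C5, C8, C3 and C4, and the ester link from the pyrone now bridges C2 and C8, both drawn as stereocentres.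

Both barriers are electronic energies in the gas phase, counted from the separated molecules, on geometries from B3LYP-D3(BJ)/def2-SVP. +4.5 kcal/mol: by so much this step's barrier moves from B3LYP-D3(BJ)/def2-SVP, 14.3 kcal/mol, to ωB97M-V/def2-TZVP, 18.8 kcal/mol. The class's own record, 163 steps computed alike: a median move of +4.7 kcal/mol, eight of ten from +4.0 kcal/mol to +7.1 kcal/mol: this step lies inside that span. A next step of this class computed alike: its barrier at B3LYP-D3(BJ)/def2-SVP plus the class's median, give or take 2.4 kcal/mol, is what to expect at ωB97M-V/def2-TZVP: it held in eight of ten or more of these steps. For this step the sum is 19.0 kcal/mol and the barrier at ωB97M-V/def2-TZVP 18.8 kcal/mol: 0.2 kcal/mol apart, within the allowance; taken as it is, the barrier at B3LYP-D3(BJ)/def2-SVP misses that at ωB97M-V/def2-TZVP by 4.5 kcal/mol; this step is one of the 163 steps counted.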